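`C[C:9](=[O:8])[C@H:2](C1OCCO1)[SiH:3](C)C`

A ketone carbonyl and a dimethylsilyl group are both attached to the same carbon, C2, in the reaction as drawn: `C[C:9](=[O:8])[C@H:2](C1OCCO1)[SiH:3](C)C>>C/[C:9]([O:8][SiH:3](C)C)=[CH:2]\C1OCCO1`.

As drawn, from left to right, this step is a 1,3-shift of a silyl group from carbon to oxygen.

What is the reactant? It is a neutral ketone. The carbonyl carbon C9 bears a methyl group and C2, and O8 is the carbonyl oxygen, joined to C9 by a double bond.

What does C2 carry? It has four different partners: C9, Si3, one hydrogen and a dioxolane ring, which makes C2 a stereocentre as drawn. The dioxolane is attached through its carbon between the two ring oxygens. This ring has five members, two oxygens and three carbons, and none of its bonds appears among those that change.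

What does silicon carry? Si3 bears two methyl groups, one hydrogen and C2. The methyl groups and the hydrogen stay on Si3 throughout the drawn change, and the methyl group on C9 stays there too.

How are the reacting atoms connected? They form an open chain in the reactant, running from Si3 through C2 and C9 to O8, so the silicon and the oxygen stand at the two ends of it.

Which bonds change? One bond forms and one breaks: Si3-O8 forms, and Si3-C2 breaks. In the same step, C2-C9 rises to a double bond, and C9-O8 drops to a single bond.

What is new in the product? It is a neutral silyl enol ether, in which O8 links C9 to Si3. C2 has ceased to be a stereocentre: it keeps its hydrogen and the dioxolane ring, and its new double bond is to C9.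

B3LYP-D3(BJ)/def2-SVP, gas phase, for energies, geometries and harmonic frequencies alike; in this class one molecule passes through the saddle point, and both barriers count from the reactant at its lowest located minimum. Added here is the change in zero-point energy, the energy that a molecule's vibrations keep even at absolute zero. This reaction's barrier: 31.5 kcal/mol in electronic energy, 30.6 kcal/mol with zero-point energy; the correction is -0.9 kcal/mol. Four in five of 135 counted reactions of the class show a correction from -1.2 kcal/mol to -0.8 kcal/mol, median -1.0 kcal/mol. A margin of 0.2 kcal/mol around the electronic barrier less 1.0 kcal/mol took in at least four in five of these reactions: keep it for a further reaction. 31.5 kcal/mol less 1.0 kcal/mol leaves 30.5 kcal/mol; computed: 30.6 kcal/mol; the gap, 0.1 kcal/mol, lies inside the margin.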